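`[Pd:3]([CH2:2][CH2:6]c1c(Br)n(c(c1)/C=C/C(=O)c1c(O)cc(cc1)O)C)([Br:1])<-[P:5](C(C)(C)C)(C(C)(C)C)c1ccccc1-c1ccccc1`

Next to Pd3 we find Br1, P5 and C2, and bonded to C2 sits C6, which carries a pyrrole ring. That ring bears a bromine, a methyl on its nitrogen, and an enone chain ending in a dihydroxyphenyl ring. We put the step on the board: `[Pd:3]([CH2:2][CH2:6]c1c(Br)n(c(c1)/C=C/C(=O)c1c(O)cc(cc1)O)C)([Br:1])<-[P:5](C(C)(C)C)(C(C)(C)C)c1ccccc1-c1ccccc1>>[PdH:3]<-1([Br:1])(<-[P:5](C(C)(C)C)(c2c(cccc2)-c2ccccc2)C(C)(C)C)<-[CH:6](c2c(Br)n(C)c(/C=C/C(=O)c3ccc(cc3O)O)c2)=[CH2:2]1`

An arrow marks a ligand atom that lends electrons to the metal, and arrows from neighbouring carbons stand together for one side-on hold. The source of the energies and geometries is OrbMol v2, which is a neural network potential. The ligands on Pd3 at the start include a biphenylyl di-tert-butylphosphine and bromide. At the start H6 and C6 are held by Pd3 in an agostic contact, which the drawing does not show. What happens here is the loss of a beta hydrogen from a palladium alkyl to the metal. By the drawing, Pd3-H6 forms, and C6-H6 breaks; C6 joins Pd3 as part of the bound alkene. This is a single step of the cycle, from a complex treated as already formed. On Pd3, C2 lies opposite P5 at the start and the former H6 opposite Br1 at the end; forms with the ligands rearranged were left out.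

A forecaster was given a note on the starting form, the drawing and the kind of step, and no number. It reasoned that the start was already a side-on held alkyl, with C6-H6 leaning into an open site on the metal, so much of the cost of bringing the hydrogen to the metal had been paid and only a short slide of H6 onto Pd3 remained. The geometry pleased it as well, for the new alkene would end opposite the phosphine and the strongly donating hydride opposite bromide, away from the phosphine. It judged that the electron-rich pyrrole would weaken C6-H6 and that the conjugated alkene would help the end, while a substituted carbon held on the metal would add some strain. Trading a true carbon-hydrogen bond and a metal-carbon bond for a metal-hydride bond and an alkene hold, from a start that already enjoyed its agostic contact, looked mildly uphill, with the saddle point only slightly above the end. It therefore pictured a low barrier and a late saddle point, with the new metal-hydrogen bond almost formed and the old carbon-hydrogen bond substantially stretched.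

Now we turn to the calculation, and we begin by following H6 along the path. At the start C6-H6 is 1.21 Å, at the saddle point 1.63 Å, and Pd3-H6 goes from 1.55 Å in the transition state to 1.52 Å at the end. For C6-H6 at the saddle the forecast was 1.42 Å, 0.21 Å too short. The guess for Pd3-H6 in the transition structure, 1.62 Å, turned out 0.07 Å too long.

Next we write up the heavy atoms around the metal, starting with the carbons of the forming alkene. Pd3-C6 is 2.31 Å at the start and 2.28 Å at the transition state, while Pd3-C2 goes from 2.01 Å at the start to 2.13 Å in the transition state and to 2.35 Å at the end. C2-C6 reads 1.40 Å at the transition state, against 1.48 Å at the start and 1.35 Å at the end. Pd3-P5 moves from 2.42 Å at the start to 2.35 Å at the transition state and to 2.27 Å at the end, and at the start Pd3-Br1 is 2.47 Å, at the saddle point 2.53 Å, at the end 2.56 Å.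

What does the step cost on the energy scale? OrbMol v2 was fitted to ωB97M-V/def2-TZVPD, and a small network taught at that level on like steps corrected the electronic energies. Zero-point energy is not part of the electronic energies, and a hydrogen moves in this step. Energies are gas-phase electronic energy, counted from the starting form. Along the path we locate a saddle point 1.5 kcal/mol above the start. One initial conformer lies behind the barrier. On the barrier the forecaster said 5.0 kcal/mol, which is 3.5 kcal/mol too high. The end lies 3.4 kcal/mol below the start. The guess of 3.5 kcal/mol for end minus start proved 6.9 kcal/mol too high. One barrier of the step, forward or back, is near the error of the method.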